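Two bonds have to go in `CC[C:7]1=[CH:5][CH2:6][O:1][S@@:4](=O)[CH2:9]1>>CC[C:7]([CH:5]=[CH2:6])=[CH2:9].O=[S:4]=[O:1]`: C9-S4 and C6-O1. Nothing new has to be joined between atoms that start apart, and that is what I check on any scheme of this kind.

The step drawn here, read from left to right, is a retro-hetero-Diels-Alder loss of sulfur dioxide from a sultine to a diene.

Take the starting material `CC[C:7]1=[CH:5][CH2:6][O:1][S@@:4](=O)[CH2:9]1` atom by atom, as when checking a drawing on the whiteboard. It is a six-membered ring. Walking round it, C7 carries a double bond to C5, C5 is bonded to the methylene carbon C6, C6 is bonded to the ring oxygen O1, O1 is bonded to the sulfur S4, S4 is bonded to the methylene carbon C9, and C9 is bonded back to C7. The sulfur also carries a second oxygen outside the ring, drawn with a double bond, and S4 is drawn with a defined configuration.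

Now the groups on the reacting atoms. An ethyl group sits on C7, and it is the one carbon substituent on the ring. C5 has one hydrogen, while C6 and C9 have two hydrogens each. So the two carbons that give up their bonds to the heteroatoms carry hydrogens alone, and the ethyl group stands next to C9 and C5.

Which bonds change to make up for the two that break? With C9-S4 and C6-O1 gone, the carbons form an open chain running C9, C7, C5, C6. In the drawn product, C9-C7 rises to a double bond, C5-C6 rises to a double bond, and C7-C5 drops to a single bond. The ring double bond has in effect moved outward to both ends of the chain. This carbon fragment leaves as the diene `[CH2:6]=[CH:5][C:7](=[CH2:9])CC`, with the ethyl group on one of its inner carbons and with C9 and C6 as its two methylene ends.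

On the sulfur side, O1-S4 rises to a double bond. The oxygen from outside the ring stays on S4, and the sulfur leaves with its two oxygens as `O=S=O`.

At the saddle point the reacting atoms form a ring of six atoms, exo in shape.

Counted from the minimum at the reactant end of the path, the energies are electronic, at B3LYP-D3(BJ)/def2-SVP in the gas phase; how far a bond has come is measured by the share made of its change in Wiberg bond order from end to end of the path.

The barrier comes to 18.2 kcal/mol, the reaction energy to +6.3 kcal/mol.

The saddle point has C9-S4 at 2.28 Å (bond order 0.43) and C6-O1 at 1.99 Å (bond order 0.39).

At the saddle point the two breaking bonds have come 55% of their way on the mean; its class, 276 steps computed alike, has a median of 55%, with eight of ten from 53% to 57%: this step lies inside that span.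

Halved at the median of their reaction energies, +7.3 kcal/mol, these steps show a median of 54% at the saddle points of the less uphill half and of 56% in the other half: in this class the bonds have come less far at the saddle points of the less uphill steps; this step is of the less uphill half.

Three classes computed alike, in the order of their median reaction energies, each with that median and with the median of how far the bonds have come at its saddle points: a 1,3-dipolar cycloaddition of an azimine to an alkyne, 417 steps: -50.3 kcal/mol, 30%; a hetero-Diels-Alder reaction of a diene with a heterodienophile, 617 steps: -15.4 kcal/mol, 43%; this step's class, 276 steps: +7.3 kcal/mol, 55%.

In this step's class the bonds have come within 2 points of the class's median in eight of ten or more of the steps: so much to allow for on a next step of the class; less far the less uphill that next step is.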